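At the reactant end of the path lie two separate molecules, `C[c:6]1nc[cH:4][n:8][n:9]1` and `[CH:3]#[C:5]SC`. The ring has six members, three of them nitrogen. C6 carries a methyl group and is bonded to N9 and to the third nitrogen. C4 carries a hydrogen and is bonded to N8, and N8 and N9 are neighbours. The alkyne has two different ends: C5 carries a methylthio group and C3 a hydrogen. The step as drawn is `C[c:6]1nc[cH:4][n:8][n:9]1.CS[C:5]#[CH:3]>>CS[c:5]1[c:6](C)nc[cH:4][cH:3]1.[N:8]#[N:9]`. As drawn, from left to right, this step is a Diels-Alder reaction of a triazine or pyridazine with an alkyne in which dinitrogen leaves in the same kinetic step. From the saddle point the path followed at this level leads down to the aromatic ring and dinitrogen and passes the bicyclic adduct's geometry without stopping at a minimum.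

Reading the drawing, C6-C5 and C4-C3 form. C6 meets the sulfur-bearing end of the alkyne, and C4 meets the end with the hydrogen. C6-N9 and N8-C4 break, and N8 and N9 leave as dinitrogen. Four atoms of the old ring stay in the new one: C6, C4, the third nitrogen and the unlabelled carbon. C5 and C3 come in from the alkyne, and the new ring again has six members, now with one nitrogen. The methyl group on C6 and the methylthio group on C5 end up on neighbouring ring atoms. Three things are open: where the transition state lies, how high it stands, and in what order these bonds change.

The level is B3LYP-D3(BJ)/def2-SVP in the gas phase and the energies are given in electronic energy, unless something else is named; a barrier is counted from the complex of the two partners. By bond order is meant the Wiberg bond order in the IAO basis.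

Take the ring carbons C6 and C4: once 1% of the stretch of the path in which the bonds change lies behind, the electronic energy at B3LYP-D3(BJ)/def2-SVP in the gas phase has come to 19.4 kcal/mol above the complex of the two partners; C6-C5 measures 2.61 Å (bond order 0.08), C4-C3 measures 2.42 Å (0.10), C6-N9 measures 1.35 Å (1.36), N8-C4 measures 1.34 Å (1.42).

Where does the transition state lie? The transition state is reached at 17% of the stretch of the path in which the bonds change. How high is the climb to that point? The calculation gives a barrier of 26.9 kcal/mol at B3LYP-D3(BJ)/def2-SVP in the gas phase, in electronic energy, above the complex of the two partners. Beside it stands a barrier of 28.1 kcal/mol at ωB97M-V/def2-TZVP//B3LYP-D3(BJ)/def2-SVP in the gas phase, in electronic energy, above the complex of the two partners. How much of the bond change has happened by then? The four forming and breaking bonds have made 20% of their change in bond order at the transition state, on average: by that measure (under 40% early, over 60% late) it is early; where it lies on the way, in per cent of the stretch, is another measure. And how do the two breaking bonds compare at that point? N8-C4 and C6-N9 are about equally far along at the transition state.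

Do C6-C5 and C6-N9 change together, or one after the other? Along the path C6-N9 lags behind C6-C5, and along the path N8-C4 lags behind C4-C3. C6-C5 is half changed at 33% of the stretch of the path in which the bonds change, and C6-N9 is half changed at 68% of that stretch. What of the two breaking bonds, C6-N9 and N8-C4, side by side? Along the path N8-C4 and C6-N9 change together. The path runs in two stages through a single transition state, with no minimum between them.

Now look at C6-N9 and N8-C4, the bonds that tie N8 and N9 to the ring: once 98% of the stretch of the path in which the bonds change lies behind, the electronic energy at B3LYP-D3(BJ)/def2-SVP in the gas phase has come to 61.6 kcal/mol below the complex of the two partners; C6-C5 measures 1.43 Å (bond order 1.24), C4-C3 measures 1.41 Å (1.36), C6-N9 measures 2.23 Å (0.11), N8-C4 measures 2.28 Å (0.10). From the point at 98% of that stretch the energy has 32.4 kcal/mol yet to fall to the minimum at the product end of the path. The whole step has a reaction energy of -94.0 kcal/mol at B3LYP-D3(BJ)/def2-SVP in the gas phase, in electronic energy, between the minima at the two ends of the path.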